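In `N#C[C:6]1=[CH:4]C[CH:9]=[CH:1]1.N#C[C:3]#[C:8]C#N>>N#C[C:6]1=[CH:1][C@@H:9]2C[C@H:4]1[C:3](C#N)=[C:8]2C#N`, a cyano group sits on each alkyne carbon, C3 and C8, and another sits on C6, the ring carbon bonded to the reacting atom C4. The step drawn here, read from left to right, is a Diels-Alder reaction with an alkyne as the dienophile. The five-membered ring of `N#C[C:6]1=[CH:4]C[CH:9]=[CH:1]1` has C4-C6 and C1-C9 as its two double bonds, joined through the single bond C6-C1, and a methylene carbon links the diene ends C4 and C9. Each of C4, C1 and C9 bears one hydrogen. The alkyne `N#C[C:3]#[C:8]C#N` has C3-C8 as its triple bond, and its two cyano groups are its only substituents. The product `N#C[C:6]1=[CH:1][C@@H:9]2C[C@H:4]1[C:3](C#N)=[C:8]2C#N` is a bicyclic diene. Two bonds are new on its side, C4-C3 and C9-C8, and no pair of atoms bonded on the reactant side has lost its bond. C4-C6 drops to a single bond, and C1-C9 drops to a single bond. C6-C1 rises to a double bond. C3-C8 drops from a triple to a double bond. The six-membered ring of the product runs through C4, C3, C8, C9, C1 and C6, and the methylene carbon bridges C4 and C9, both drawn as stereocentres. C4 is bonded to two cyano-bearing carbons, C3 and C6; C9 is bonded to one, C8, and to C1, which bears hydrogen. The two levels differ in how the energy is computed, not in the structures: the geometries are those of B3LYP-D3(BJ)/def2-SVP; electronic energies in the gas phase are used throughout; a reaction energy is the difference between the separate, relaxed molecules of the two sides. At B3LYP-D3(BJ)/def2-SVP this step's reaction energy is -38.2 kcal/mol; at B3LYP-D3(BJ)/def2-TZVP it is -33.0 kcal/mol, a shift of +5.2 kcal/mol. Over 121 counted steps of this class, the median shift is +5.7 kcal/mol and eight of ten fall between +4.9 kcal/mol and +8.3 kcal/mol; among those counted, this step lies inside that span. With a further step of this class in hand, the reaction energy at B3LYP-D3(BJ)/def2-TZVP is estimated as the one at B3LYP-D3(BJ)/def2-SVP plus 5.7 kcal/mol, give or take 2.6 kcal/mol (how far that span reaches from its median); it is the shift's spread that the margin measures: how near either level comes to the true value is another matter. Applied to this step, the rule turns -38.2 kcal/mol into -32.5 kcal/mol (plus 5.7 kcal/mol), against -33.0 kcal/mol at B3LYP-D3(BJ)/def2-TZVP; the difference, 0.5 kcal/mol, is inside the margin.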